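Reading the drawing at the reacting atoms: `C[C:2]1=[CH:9][CH:8]=[C:7](F)[CH2:1][S:6](=O)(=O)[CH2:10]1>>C[C:2](/[CH:9]=[CH:8]\[C:7](F)=[CH2:1])=[CH2:10].O=[S:6]=O`. S6 carries two oxygens and sits in the ring between two methylene carbons, C1 and C10. The other neighbour of C1 is C7, which bears the fluorine; the other neighbour of C10 is C2, which bears the methyl group. As drawn, from left to right, this step is a cheletropic loss of sulfur dioxide from a 2,7-dihydrothiepine 1,1-dioxide to a hexa-1,3,5-triene whose middle double bond is cis along the chain. The reactant's seven-membered ring holds two double bonds, C9-C2 and C7-C8, linked through C8-C9. C1-S6 breaks and C10-S6 breaks, and S6 departs with its two oxygens as `O=S=O`. C1-C7 rises to a double bond and C2-C10 rises to a double bond. C7-C8 drops to a single bond, C9-C2 drops to a single bond, and C8-C9 rises to a double bond. In the open chain `[CH2:10]=[C:2](C)/[CH:9]=[CH:8]\[C:7](=[CH2:1])F`, C1 and C10 are methylene ends, each with a double bond in place of its bond to sulfur. C7 holds its fluorine at the inner end of the new double bond to C1, and C2 holds its methyl group at the inner end of the one to C10. Counted from the reactant at its lowest located minimum: electronic energies, gas phase, geometries from B3LYP-D3(BJ)/def2-SVP throughout. This step's barrier reads 19.9 kcal/mol at B3LYP-D3(BJ)/def2-SVP and 25.3 kcal/mol at B3LYP-D3(BJ)/def2-TZVP, a move by +5.4 kcal/mol. The 137 steps of its class computed alike show +4.9 kcal/mol in the median for that change, eight of ten between +4.3 kcal/mol and +5.3 kcal/mol: this step lies over the upper end of that span. What carries over to a next step computed alike is the barrier at B3LYP-D3(BJ)/def2-SVP plus the class's median, with an allowance of 0.6 kcal/mol, as an estimate of the barrier at B3LYP-D3(BJ)/def2-TZVP: eight of ten or more of the steps counted came within the allowance. This step's own barriers, 19.9 kcal/mol at B3LYP-D3(BJ)/def2-SVP and 25.3 kcal/mol at B3LYP-D3(BJ)/def2-TZVP, differ by 5.4 kcal/mol; counting the median in, the sum is 24.8 kcal/mol, the distance 0.5 kcal/mol: within the allowance; the allowance is the greater distance from the median to an end of the span, so a step past the end nearer the median may still lie within it. This step belongs to the 137 steps counted. On the same geometries the more reliable ωB97M-V/def2-TZVP gives this step a barrier of 37.3 kcal/mol.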